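Which bonds have to be made and which broken, and what can be known about them before any energy is trusted? The reaction as drawn names them: `C/[C:1](=[CH:4]/[CH3:8])[NH:6][CH:7](N)[NH2:3]>>C/[C:1]([CH:4]=[CH2:8])=[NH+:6]\[CH-:7]N.[NH3:3]`. N3-H8 forms, while C7-N3 and C8-H8 break. H8 starts on the methyl carbon C8 and ends on N3, and N3 with its hydrogens is then `N`, a molecule of ammonia. In the remaining fragment, C8-C4 and C1-N6 rise to double bonds and C1-C4 drops to a single bond. That fragment is drawn with a formal positive charge on N6 and a formal negative charge on C7.

A barrier means nothing until its level is named, so the sceptic asks at which level these structures were found. The saddle point and the minima on both sides were optimised at B3LYP-D3(BJ)/def2-SVP, and every other level is a single point on those geometries. How high is the barrier at the geometry's own level? What do the other levels give for the same saddle point? What do they give for the reaction energy? And by how much does each of them differ from the geometry's own level? What follows is electronic energy at B3LYP-D3(BJ)/def2-SVP in the gas phase wherever nothing else is named, with each barrier counted from the minimum at the reactant end of the path.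

Start with the geometry's own level. The step has a barrier of 55.4 kcal/mol in electronic energy above the minimum at the reactant end of the path at B3LYP-D3(BJ)/def2-SVP in the gas phase. Next comes a barrier of 56.6 kcal/mol in electronic energy above the minimum at the reactant end of the path at B3LYP/def2-SVP//B3LYP-D3(BJ)/def2-SVP in the gas phase. One level remains, with another functional and another basis set in its name, and for it the calculation reports a barrier of 62.5 kcal/mol in electronic energy above the minimum at the reactant end of the path at M06-2X/def2-TZVP//B3LYP-D3(BJ)/def2-SVP in the gas phase.

What of the other end of the path? Take the levels in the same order. The step comes with a reaction energy of 29.4 kcal/mol in electronic energy between the minima at the two ends of the path at B3LYP-D3(BJ)/def2-SVP in the gas phase. Next stands a reaction energy of 28.6 kcal/mol in electronic energy between the minima at the two ends of the path at B3LYP/def2-SVP//B3LYP-D3(BJ)/def2-SVP in the gas phase. The remaining level gives a reaction energy of 37.5 kcal/mol in electronic energy between the minima at the two ends of the path at M06-2X/def2-TZVP//B3LYP-D3(BJ)/def2-SVP in the gas phase.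

The sceptic still wants each difference in the barrier stated by itself, against the level of the geometry. Taking the nearer name first, in electronic energy in the gas phase, the change from B3LYP-D3(BJ)/def2-SVP to B3LYP/def2-SVP//B3LYP-D3(BJ)/def2-SVP raises the barrier, counted from the minimum at the reactant end of the path, by 1.2 kcal/mol. For the remaining level, in electronic energy in the gas phase, the change from B3LYP-D3(BJ)/def2-SVP to M06-2X/def2-TZVP//B3LYP-D3(BJ)/def2-SVP raises the barrier, counted from the minimum at the reactant end of the path, by 7.1 kcal/mol.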